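The structures as drawn are the place to start: `Br[C:5]#[N+:2][O-:4].CC(=O)O[C:9]1=[CH:1]CCCC1>>CC(=O)O[C@@:9]12CCCC[C@@H:1]1[O:4][N:2]=[C:5]2Br`. On the left, C5 carries bromine and is triply bonded to N2, and N2 carries O4. N2 bears a formal positive charge and O4 a formal negative one. In the other molecule the acetoxy group sits on C9, while C1 bears one hydrogen, and both alkene carbons belong to a six-membered ring. Two bonds must form, C5-C9 and O4-C1. C9-C1 drops to a single bond, and C5-N2 becomes a double bond. The product holds a five-membered ring of C1, O4, N2, C5 and C9, fused to the six-membered ring, with bromine still on C5 and the acetoxy group still on C9.

As drawn, from left to right, this step is a 1,3-dipolar cycloaddition of a nitrile oxide to an alkene.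

From the structures one would expect the bromine on C5 to make the dipole more electrophilic and to reduce the barrier. The forecaster reasoned that the acetoxy group on C9 would add some cost, with C9 becoming quaternary. The forecaster reasoned that trading two pi bonds for two single bonds should be strongly exothermic. It expected the lost conjugation at the alkene and the fused ring to temper this only slightly.

All the barriers discussed below belong to one saddle point. For what follows, here the level is ωB97M-V/def2-TZVP//B3LYP-D3(BJ)/def2-SVP in the gas phase, energies are told in electronic energy and a barrier is measured from the separated molecules, save where something else is named. On that footing the calculation gives a barrier of 13.8 kcal/mol in electronic energy above the separated molecules at ωB97M-V/def2-TZVP//B3LYP-D3(BJ)/def2-SVP in the gas phase. The blind forecast of 14.0 kcal/mol for the barrier in electronic energy above the separated molecules at ωB97M-V/def2-TZVP//B3LYP-D3(BJ)/def2-SVP in the gas phase came out 0.2 kcal/mol too high, which counts as a hit.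

The next kind of energy brings a barrier of 14.1 kcal/mol in electronic energy with zero-point energy above the separated molecules at ωB97M-V/def2-TZVP//B3LYP-D3(BJ)/def2-SVP in the gas phase. Going from electronic energy to electronic energy with zero-point energy at B3LYP-D3(BJ)/def2-SVP in the gas phase moves the barrier, counted from the separated molecules, by 0.3 kcal/mol: the two values count as about the same. Enthalpy follows, with a barrier of 13.5 kcal/mol in enthalpy above the separated molecules at ωB97M-V/def2-TZVP//B3LYP-D3(BJ)/def2-SVP in the gas phase. Going from electronic energy to enthalpy at B3LYP-D3(BJ)/def2-SVP in the gas phase moves the barrier, counted from the separated molecules, by 0.3 kcal/mol: the two values count as about the same.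

Free energy is the next kind, and here the saddle point has a barrier of 26.0 kcal/mol in free energy (harmonic, 1 atm) above the separated molecules at ωB97M-V/def2-TZVP//B3LYP-D3(BJ)/def2-SVP in the gas phase. Going from electronic energy to free energy (harmonic, 1 atm) at B3LYP-D3(BJ)/def2-SVP in the gas phase raises the barrier, counted from the separated molecules, by 12.2 kcal/mol. A different treatment of the low modes yields a barrier of 26.6 kcal/mol in free energy (low modes after Grimme, 1 atm) above the separated molecules at ωB97M-V/def2-TZVP//B3LYP-D3(BJ)/def2-SVP in the gas phase.

The standard state is the reference to which a free energy is tied: a fixed pressure for a gas, a fixed molar concentration for dissolved molecules. The harmonic treatment on the molar reference yields a barrier of 24.1 kcal/mol in free energy (harmonic, 1 M) above the separated molecules at ωB97M-V/def2-TZVP//B3LYP-D3(BJ)/def2-SVP in the gas phase. The Grimme treatment on that reference comes to a barrier of 24.7 kcal/mol in free energy (low modes after Grimme, 1 M) above the separated molecules at ωB97M-V/def2-TZVP//B3LYP-D3(BJ)/def2-SVP in the gas phase.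

The path ends with a -52.3 kcal/mol reaction energy in electronic energy between the minima at the two ends of the path at ωB97M-V/def2-TZVP//B3LYP-D3(BJ)/def2-SVP in the gas phase. The same path has a -43.0 kcal/mol reaction energy in electronic energy between the minima at the two ends of the path at B3LYP-D3(BJ)/def2-SVP in the gas phase. The two sides show a -57.2 kcal/mol reaction energy in electronic energy between the separate, relaxed molecules of the two sides at ωB97M-V/def2-TZVP//B3LYP-D3(BJ)/def2-SVP in the gas phase. The blind forecast of -41.0 kcal/mol for the reaction energy in electronic energy between the separate, relaxed molecules of the two sides at ωB97M-V/def2-TZVP//B3LYP-D3(BJ)/def2-SVP in the gas phase came out 16.2 kcal/mol too high.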